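Two bonds are at stake in `COC[C:1](=[O:4])[Si:7](C)(C)C>>COC[C:1][O:4][Si:7](C)(C)C`: Si7-O4 forms and Si7-C1 breaks. The starting material is a neutral carbonyl compound with no ring in it. Its carbonyl carbon, C1, is double-bonded to O4 and carries two further groups: the silicon atom Si7 on one side and a methoxymethyl group on the other, which is a methylene carbon joined to C1 and, through an ether oxygen, to a methyl group. Si7 bears three methyl groups besides its bond to C1, and O4 is bonded to C1 alone. Si7 and O4 are both attached to C1, which places them one atom apart, with nothing else between them. No reacting atom carries a formal charge as drawn. C1-O4 drops to a single bond. In the product, O4 carries the trimethylsilyl group, and C1, now a carbene carbon, is drawn with two bonds: one to O4 and one to the methylene carbon.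

We have computed 48 reactions of this reaction's class ourselves and counted them into a card (a summary in numbers, counted over reactions of one class); as drawn, each of them is a 1,2-shift of silicon from carbon to oxygen in an acylsilane; all of them start from an acylsilane with three hydrogens or three methyl groups on silicon, or an acetylsilane with two hydrogens and a carbon group on silicon. The setting: electronic energy, ωB97M-V/def2-TZVP//B3LYP-D3(BJ)/def2-SVP, the gas phase; a barrier is measured from the minimum at the reactant end of the path. 29.3 kcal/mol is the card's median barrier, and 27.7 kcal/mol to 30.5 kcal/mol holds eight of ten of its barriers. As an estimate for a member left out, the median of the others has a mean absolute error of 0.9 kcal/mol; for 85% of the members it lies within two kcal/mol. The estimate for this reaction is 29.3 kcal/mol: the median of the members beside it. Calculated, this reaction's barrier is 31.2 kcal/mol. This barrier lies over the upper end of the span in which eight of ten of the card's barriers lie. The estimate stands 1.9 kcal/mol too low, which is larger than the 0.9 kcal/mol that the card errs by on the mean. At the saddle point, eight of ten of the card's reactions show Si7-O4 at 1.81 Å to 1.89 Å; estimate 1.84 Å, calculation 1.89 Å; eight of ten of the card's reactions show Si7-C1 at 2.04 Å to 2.09 Å; estimate 2.06 Å, calculation 2.04 Å.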